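A: Start with the drawing, `CC(=O)[C@H]1[C@H](N(C)C)[C@@H:2]2[C:3](=O)[O:9][C@H:5]1[CH:8]=[CH:4]2>>O=[C:3]=[O:9].CC(=O)[C@H]1[C@H](N(C)C)[CH:2]=[CH:4][CH:8]=[CH:5]1`. C2 carries the lactone carbonyl carbon C3, and its ring neighbour on the saturated side bears the dimethylamino group. C5 carries the ring oxygen O9, and its ring neighbour on the saturated side bears the acetyl group. C4 and C8 are the alkene bridge joining C2 and C5.

B: Which bonds change?

A: C2-C3 breaks and C5-O9 breaks. O9-C3 rises to a double bond, and carbon dioxide leaves. C2-C4 and C8-C5 each rise to a double bond, and C4-C8 drops to a single bond, which leaves a diene in the six-membered ring.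

A: The step drawn here, read from left to right, is a retro-Diels-Alder loss of carbon dioxide from the bicyclic adduct of a 2-pyrone and an alkene.

B: What would one expect for the energies from the structures alone?

A: The forecaster reasoned that the carbon dioxide unit was already built into the bridge, and that the developing diene would stabilize the saddle point. It reasoned that the bridged framework would open into a flat conjugated diene, and that the strong double bonds of carbon dioxide would make the reaction exothermic.

B: And the calculation?

A: What follows is electronic energy at ωB97M-V/def2-TZVP on geometries from B3LYP-D3(BJ)/def2-SVP in the gas phase wherever nothing else is named, with each barrier counted from the reactant at its lowest located minimum. The extrusion faces a barrier of 41.2 kcal/mol in electronic energy above the reactant at its lowest located minimum at ωB97M-V/def2-TZVP//B3LYP-D3(BJ)/def2-SVP in the gas phase.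

A: The blind forecast of 30.0 kcal/mol for the barrier in electronic energy above the reactant at its lowest located minimum at ωB97M-V/def2-TZVP//B3LYP-D3(BJ)/def2-SVP in the gas phase came out 11.2 kcal/mol too low.

B: What about the other kinds of energy?

A: Zero-point energy comes next, with a barrier of 38.6 kcal/mol in electronic energy with zero-point energy above the reactant at its lowest located minimum at ωB97M-V/def2-TZVP//B3LYP-D3(BJ)/def2-SVP in the gas phase. Enthalpy shows a barrier of 38.9 kcal/mol in enthalpy above the reactant at its lowest located minimum at ωB97M-V/def2-TZVP//B3LYP-D3(BJ)/def2-SVP in the gas phase. The harmonic treatment of free energy yields a barrier of 38.1 kcal/mol in free energy (harmonic, 1 atm) above the reactant at its lowest located minimum at ωB97M-V/def2-TZVP//B3LYP-D3(BJ)/def2-SVP in the gas phase.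

B: What does the treatment of low modes after Grimme do?

A: Each vibration's entropy is taken between that of a harmonic oscillator and that of a free rotor, the softer vibrations lying closer to the rotor. That treatment has a barrier of 38.2 kcal/mol in free energy (low modes after Grimme, 1 atm) above the reactant at its lowest located minimum at ωB97M-V/def2-TZVP//B3LYP-D3(BJ)/def2-SVP in the gas phase.

B: And the standard state?

A: The harmonic version at the other standard state shows a barrier of 38.1 kcal/mol in free energy (harmonic, 1 M) above the reactant at its lowest located minimum at ωB97M-V/def2-TZVP//B3LYP-D3(BJ)/def2-SVP in the gas phase. The low-mode version there shows a barrier of 38.2 kcal/mol in free energy (low modes after Grimme, 1 M) above the reactant at its lowest located minimum at ωB97M-V/def2-TZVP//B3LYP-D3(BJ)/def2-SVP in the gas phase.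

B: From where else can the count begin?

A: The minimum at the reactant end of the path is a starting point of its own, and from there the calculation has a barrier of 39.0 kcal/mol in electronic energy above the minimum at the reactant end of the path at ωB97M-V/def2-TZVP//B3LYP-D3(BJ)/def2-SVP in the gas phase.

B: Where does the step lead?

A: The path closes on a reaction energy in electronic energy between the minima at the two ends of the path at ωB97M-V/def2-TZVP//B3LYP-D3(BJ)/def2-SVP in the gas phase that comes to -5.3 kcal/mol. The same two minima show a reaction energy in electronic energy between the minima at the two ends of the path at B3LYP-D3(BJ)/def2-SVP in the gas phase that comes to -8.8 kcal/mol. The last count is a reaction energy in electronic energy between the separate, relaxed molecules of the two sides at ωB97M-V/def2-TZVP//B3LYP-D3(BJ)/def2-SVP in the gas phase that comes to 0.6 kcal/mol. The blind forecast of -25.0 kcal/mol for the reaction energy in electronic energy between the separate, relaxed molecules of the two sides at ωB97M-V/def2-TZVP//B3LYP-D3(BJ)/def2-SVP in the gas phase came out 25.6 kcal/mol too low.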